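The bonds to be made and broken are labelled in the reaction as drawn: `O=S(C)(=O)c1ccc(cc1)-c1c(OCC(C)([OH:8])C)ncc(c1)C.c1[n+:3]([C:6](=O)C(C)C)ccc(c1)N1CCCC1.O=C([O-:1])C>>Cc1cnc(OCC(C)([O:8][C:6](=O)C(C)C)C)c(-c2ccc(cc2)S(=O)(C)=O)c1.[OH:1]C(=O)C.[n:3]1ccc(N2CCCC2)cc1`. O8-C6 and H8-O1 form; C6-N3 and O8-H8 break. What happens here is an acyl transfer from an acyl pyridinium ion to an alcohol, with a carboxylate taking the proton.

In the substrate, O8 is the hydroxyl oxygen and bears H8. The carbon bonded to O8 carries two methyl groups and a methylene group, and that methylene group is joined through an ether oxygen to a pyridine ring. The pyridine ring also bears a methyl group and a phenyl ring with a methylsulfonyl substituent. C6 is the carbonyl carbon of the isobutyryl group, and its other neighbours are the carbonyl oxygen, an isopropyl carbon and N3. N3 is the ring nitrogen of the pyrrolidinopyridinium and has the formal positive charge, with the pyrrolidine ring para to it. O1 is the acetate oxygen with the formal negative charge. In the products, O8 belongs to an ester, the former H8 sits on O1 in acetic acid, and N3 is a neutral ring nitrogen.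

What does the transition state look like? How close are O8 and C6 there, how long is C6-N3, and which oxygen stands nearer to H8?

In the reactant, the calculation returns C6-N3 at 1.48 Å at the reactant end of the path and an O8-H8 distance of 1.00 Å at the reactant end of the path. The saddle point has lengths of 1.99 Å for O8-C6 and 1.15 Å for H8-O1 and 1.53 Å for C6-N3 and 1.26 Å for O8-H8. The product side has O8-C6 at 1.36 Å in the path's last minimum and an H8-O1 distance of 0.98 Å at the product end of the path.

What do these distances correspond to in terms of bonding? In what follows, the bond orders are Wiberg's, computed with GFN2-xTB. The bonds that form show a bond order of 0.32 for O8-C6 at the saddle point and a bond order of 0.50 for H8-O1. The bonds that break show a bond order of 0.82 for C6-N3 and a bond order of 0.33 for O8-H8.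

How high is the barrier, and where does the step finish? A neural network potential named OrbMol v2 supplied structures and energies. The potential imitates ωB97M-V/def2-TZVPD. A small network taught on like steps at the potential's target DFT level adjusted the electronic energies and left the geometries unchanged. For the energies, barriers are counted from the minimum on the reactant side, in gas-phase electronic energy; at the reactant end the molecules form a single complex. This step has a barrier of 6.4 kcal/mol. Its overall balance is a -15.6 kcal/mol reaction energy from the first minimum to the last, where the products stay together as one complex. One arrangement and conformer of the partners was followed, and a lower one may exist. Electronic energies contain no zero-point energy, and a hydrogen moves in this step. At the end of this path the pyridine has left the carbon; a shallow tetrahedral adduct on the way is not ruled out at the reference level.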